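Question: by what path do `O=[C:9]=[CH:1]Cl` and `[O:3]=[CH:6]CF` join to `O=C1O[C@H](CF)[C@@H]1Cl`, how high is the barrier, and where does the transition state lie?

In `O=[C:9]=[CH:1]Cl` the chlorine and one hydrogen sit on C1, which is double-bonded to C9, and C9 also carries the oxygen of the ketene. In `[O:3]=[CH:6]CF` the fluoromethyl group and one hydrogen sit on C6, which is double-bonded to O3. The new bonds are C1-C6 and C9-O3. C1-C9 drops to a single bond, and C6-O3 drops to a single bond. The product `O=C1O[C@H](CF)[C@@H]1Cl` holds a ring of four atoms, with the chlorine and the fluoromethyl group on two neighbouring carbons.

From these structures the forecaster reasoned that C9 was strongly electrophilic and that the chlorine would make it more so. It reasoned that O3 would be the nucleophilic end of the aldehyde. It expected the fluoromethyl group to make C6 more willing to accept a bond from C1. The lone pairs of O3 should therefore advance on C9 first, and C1-C6 should close afterwards. The forecaster pictured the two bond formations as separated in time, so it expected a path in two stages. The forecaster judged that the transition state would be central because the second bond would still have length to travel. It reasoned that the ring being closed and the absence of a catalyst would keep the barrier up. It expected the chlorine and the fluoromethyl group to bring the barrier down again to some degree.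

Following the path needs two conventions. Unless something else is named, an energy here is an electronic energy at B3LYP-D3(BJ)/def2-SVP in the gas phase, and a barrier is counted from the complex of the two partners. The bond orders are of Wiberg's kind, in the IAO basis.

Where do the four ring atoms stand at the reactant end of the stretch? In the calculation, 1% into the stretch of the path in which the bonds change, the electronic energy at B3LYP-D3(BJ)/def2-SVP in the gas phase stands at 12.6 kcal/mol above the complex of the two partners; C1-C6 is 2.54 Å long (bond order 0.06), C9-O3 is 2.31 Å long (0.07).

The next thing to look at is the summit of the path. The climb to it comes out as a barrier of 21.0 kcal/mol in electronic energy above the complex of the two partners at B3LYP-D3(BJ)/def2-SVP in the gas phase. The second level of theory gives a barrier of 23.0 kcal/mol in electronic energy above the complex of the two partners at ωB97M-V/def2-TZVP//B3LYP-D3(BJ)/def2-SVP in the gas phase. On the height of this summit, the blind forecast of 30.0 kcal/mol for the barrier in electronic energy above the complex of the two partners at B3LYP-D3(BJ)/def2-SVP in the gas phase came out 9.0 kcal/mol too high.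

Where does the transition state lie? The transition state lies at 27% of the stretch of the path in which the bonds change. The blind forecast that the transition state would be central does not hold: judged by how far the bond changes have come, the transition state is early.

Do the two new bonds change together or one after the other? Each bond can be timed by the moment it reaches the middle of its change. C9-O3 reaches half of its change at 35% of the stretch of the path in which the bonds change, and C1-C6 reaches half of its change at 38% of that stretch. At the transition state, C9-O3 and C1-C6 are about equally far along. As to the sequence of the two bonds, the blind forecast that C9-O3 would change before C1-C6 along the path stays open: the calculation does not settle it.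

The atoms of the new ring are what to look at next, at the product end of the stretch. The computed path has this: 98% into the stretch of the path in which the bonds change, the electronic energy at B3LYP-D3(BJ)/def2-SVP in the gas phase stands at 16.3 kcal/mol below the complex of the two partners; C1-C6 is 1.59 Å long (bond order 0.93), C9-O3 is 1.39 Å long (0.97). For the shape of the whole path, the blind forecast that the path would run in two stages does not hold: along the path the bonds change in one stage.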